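`CO[C:3]([CH:1]=[CH2:4])=[CH2:5].C1CC[C:6](=[S:2])C1`

Which bonds have to be made and which broken among C4, C6, C5 and S2 in `CO[C:3]([CH:1]=[CH2:4])=[CH2:5].C1CC[C:6](=[S:2])C1>>CO[C:3]1=[CH:1][CH2:4][C:6]2(CCCC2)[S:2][CH2:5]1`?

As drawn, from left to right, this step is a hetero-Diels-Alder reaction of a diene with a thiocarbonyl compound.

What do you have on the left? The diene is a chain of four carbons running C5, C3, C1, C4, with double bonds at C3-C5 and C4-C1 and a methoxy group on C3. Its partner is a five-membered carbon ring in which one member, C6, carries S2 through a double bond. And on the right? You have one molecule, with a six-membered ring made of C3, C1, C4, C6, S2 and C5. Two bonds are new on that side: C4-C6, from a methylene end of the diene to the thiocarbonyl carbon, and C5-S2, from the other methylene end to sulfur. What is gone? No bond breaks outright: C6-S2, C3-C5 and C4-C1 each drop to a single bond, and C1-C3 rises to a double bond. Which end of the diene takes the sulfur? It is C5, the end bonded to C3, the carbon with the methoxy group. What sits at C6? It has two carbons of the five-membered ring, and it stands in both rings of the product.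

Reaction energies are differences between the separate, relaxed molecules of the two sides; electronic energies in the gas phase are used throughout; one set of geometries, optimised at B3LYP-D3(BJ)/def2-SVP, serves both levels. This step's reaction energy reads -36.8 kcal/mol at M06-2X/def2-TZVP and -38.5 kcal/mol at ωB97M-V/def2-TZVP; that is a shift of -1.7 kcal/mol. Over 160 counted steps of this class, the shift has a median of -2.8 kcal/mol, eight of ten from -4.3 kcal/mol to -1.4 kcal/mol; among those counted, this step lies inside that span. On a further step of the class, the estimate of the reaction energy at ωB97M-V/def2-TZVP is the value at M06-2X/def2-TZVP less 2.8 kcal/mol, give or take 1.5 kcal/mol, as far as that span reaches from the median; the margin tells how well the one level can stand in for the other in this class, not how accurate either is; the margin, 1.5 kcal/mol, is more than half of the median's 2.8 kcal/mol: the rule tells which way the reaction energy shifts rather than by how much. Applied to this step, the rule turns -36.8 kcal/mol into -39.6 kcal/mol (less 2.8 kcal/mol), where ωB97M-V/def2-TZVP gives -38.5 kcal/mol; the difference, 1.1 kcal/mol, is inside the margin; if the 2.8 kcal/mol is left out, the gap comes to 1.7 kcal/mol.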